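What do the drawn structures alone tell us? In `C[CH:6]=[O:2]` the carbon C6 carries a methyl group and a hydrogen and is double-bonded to O2. In `C[N:9](C)[C:1](=O)O` the nitrogen N9 carries two methyl groups and is bonded to C1, which itself holds a doubly bonded oxygen and a hydroxyl group. In the product `C[CH:6]([O:2][C:1](=O)O)[N:9](C)C` the nitrogen sits on C6, and O2 links C6 to C1.

Which bonds have to change for that? N9-C6 forms and C1-O2 forms. N9-C1 breaks. C6-O2 drops to a single bond. The aldehyde has thus been placed between the nitrogen and its former carbon neighbour. At the saddle point the reacting atoms N9, C6, O2 and C1 form a ring of four atoms. That saddle point and the minima on both sides of it were optimised at B3LYP-D3(BJ)/def2-SVP in the gas phase; every other level named below is a single point on those geometries.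

A sceptic now asks how high the barrier is, and at once has to ask a second thing: high according to what? A convention must be fixed before any energy is quoted: what follows is electronic energy at B3LYP-D3(BJ)/def2-SVP in the gas phase wherever nothing else is named, with each barrier counted from the separated molecules.

How much of the number belongs to this level alone? Three other levels were tried, and the shifts come before the barriers. What happens when the dispersion correction is left out and the basis set kept? For this saddle point the calculation finds that, in electronic energy in the gas phase, the change from B3LYP-D3(BJ)/def2-SVP to B3LYP/def2-SVP//B3LYP-D3(BJ)/def2-SVP raises the barrier, counted from the separated molecules, by 7.4 kcal/mol. What of a different functional with a triple-zeta basis set? Here, in electronic energy in the gas phase, the change from B3LYP-D3(BJ)/def2-SVP to M06-2X/def2-TZVP//B3LYP-D3(BJ)/def2-SVP moves the barrier, counted from the separated molecules, by 0.5 kcal/mol, which counts as about the same. And the third level? Again, in electronic energy in the gas phase, the change from B3LYP-D3(BJ)/def2-SVP to ωB97M-V/def2-TZVP//B3LYP-D3(BJ)/def2-SVP moves the barrier, counted from the separated molecules, by 0.6 kcal/mol, which counts as about the same.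

What, then, are the barriers themselves, level by level? Computed for this four-membered saddle point, with the saddle point and the minima on both sides kept as optimised at B3LYP-D3(BJ)/def2-SVP, the barrier in electronic energy above the separated molecules in the gas phase comes to 34.9 kcal/mol at B3LYP-D3(BJ)/def2-SVP, 42.4 kcal/mol at B3LYP/def2-SVP, 34.4 kcal/mol at M06-2X/def2-TZVP and 34.3 kcal/mol at ωB97M-V/def2-TZVP.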